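`CC(C)(C)[C:7]1=[CH:4][C@H:6](C)[S:1](=O)(=O)[CH2:3]1`

The question: which bonds change when this substituted ring gives up sulfur dioxide, how high is the barrier of the step, and what does that barrier say for a next step of its class? A tert-butyl group sits on C7, one of the two alkene carbons of the ring, and a methyl group sits on C6, next to the other alkene carbon, C4. The reaction as drawn is `CC(C)(C)[C:7]1=[CH:4][C@H:6](C)[S:1](=O)(=O)[CH2:3]1>>CC(C)(C)[C:7](/[CH:4]=[CH:6]\C)=[CH2:3].O=[S:1]=O`. As drawn, from left to right, this step is a cheletropic loss of sulfur dioxide from a 3-sulfolene to a diene. In the reactant, S1 bears two oxo oxygens and closes the five-membered ring C7, C4, C6, S1, C3. C4 bears one hydrogen and no other group. C6 is bonded to S1, bears one hydrogen beside its methyl group, and is a stereocentre as drawn. C3 is a methylene carbon between S1 and C7. The two carbons on sulfur thus differ as drawn: C6 carries a methyl group, and C3 carries hydrogens alone. Two bonds break, C6-S1 and C3-S1. Along the carbon chain C3, C7, C4, C6, C7-C3 rises to a double bond, C6-C4 rises to a double bond, and C4-C7 drops to a single bond. S1 ends as the sulfur of `O=S=O`, bonded to its two oxygens alone. The organic product, `[CH2:3]=[C:7](/[CH:4]=[CH:6]\C)C(C)(C)C`, is an open-chain diene: C3 is now a methylene end, C7 bears the tert-butyl group, and the new C6-C4 double bond is drawn with C7 and the methyl group on C6 cis. Electronic energies in the gas phase, barriers from the reactant at its lowest located minimum; both levels on geometries from B3LYP-D3(BJ)/def2-SVP. Between B3LYP-D3(BJ)/def2-SVP and ωB97M-V/def2-TZVP this step's barrier moves by +15.7 kcal/mol: from 24.4 kcal/mol to 40.1 kcal/mol. The class's own record, 477 steps computed alike: a median move of +14.2 kcal/mol, eight of ten from +13.2 kcal/mol to +15.4 kcal/mol: this step lies over the upper end of that span. The barrier at B3LYP-D3(BJ)/def2-SVP with the class's median added came within 1.2 kcal/mol of the barrier at ωB97M-V/def2-TZVP in eight of ten or more of these steps: allow for as much on a next step of the class. Held against this step: the sum, 38.6 kcal/mol, lies 1.5 kcal/mol from the barrier at ωB97M-V/def2-TZVP, 40.1 kcal/mol: outside the allowance.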